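In `[cH:6]1[cH:11][n:3][n:4][cH:1][n:2]1.C1CC1[CH:5]=[CH2:9]>>C1CC1[C@@H:5]1[C@H:11]2[CH:6]=[N:2][C@H:1]([N:4]=[N:3]2)[CH2:9]1` two bonds have to be made: C11-C5 and C1-C9. C11 and C1 are ring carbons of `[cH:6]1[cH:11][n:3][n:4][cH:1][n:2]1`, standing across the six-membered ring from each other, and C5 and C9 are the two alkene carbons of `[CH2:9]=[CH:5]C1CC1`, with the cyclopropyl ring on C5. No bond breaks outright; several change order. C5-C9 drops to a single bond. In the ring, each of C11-N3, N4-C1, C6-C11 and C1-N2 drops to a single bond. N3-N4 rises to a double bond, and so does C6-N2. The product is bicyclic: C11 and C1 stay linked through N3 and N4, through C6 and N2, and now through C5 and C9.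

The step drawn here, read from left to right, is a Diels-Alder reaction of an azine with an alkene.

The saddle point of this step and the minima on both sides were optimised at B3LYP-D3(BJ)/def2-SVP, in the gas phase. Every other level here is a single point on those structures. Two questions stay open. How high is the barrier at each level? And how far does the number differ from one level to another?

What follows is electronic energy at B3LYP-D3(BJ)/def2-SVP in the gas phase wherever nothing else is named, with each barrier counted from the separated molecules.

Now the shifts, one level at a time, each counted from the level of the geometry. Going from B3LYP-D3(BJ)/def2-SVP to B3LYP/def2-SVP//B3LYP-D3(BJ)/def2-SVP, in electronic energy in the gas phase, raises the barrier, counted from the separated molecules, by 9.1 kcal/mol. The next single point changes both name and basis set. Going from B3LYP-D3(BJ)/def2-SVP to M06-2X/6-311+G(d,p)//B3LYP-D3(BJ)/def2-SVP, in electronic energy in the gas phase, moves the barrier, counted from the separated molecules, by 0.6 kcal/mol, which counts as about the same. Two single points then carry one name and differ in basis set. Going from B3LYP-D3(BJ)/def2-SVP to PBE0-D3(BJ)/def2-SVP//B3LYP-D3(BJ)/def2-SVP, in electronic energy in the gas phase, lowers the barrier, counted from the separated molecules, by 3.7 kcal/mol. Its partner has the other basis set. Going from B3LYP-D3(BJ)/def2-SVP to PBE0-D3(BJ)/def2-TZVP//B3LYP-D3(BJ)/def2-SVP, in electronic energy in the gas phase, lowers the barrier, counted from the separated molecules, by 1.2 kcal/mol. A last name remains. Going from B3LYP-D3(BJ)/def2-SVP to ωB97X-D/def2-SVP//B3LYP-D3(BJ)/def2-SVP, in electronic energy in the gas phase, raises the barrier, counted from the separated molecules, by 2.4 kcal/mol.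

How high, then, does the barrier itself stand at each of these levels? Keeping the structures of the saddle point and of the minima on both sides as B3LYP-D3(BJ)/def2-SVP gave them, the barrier in electronic energy above the separated molecules in the gas phase is 15.9 kcal/mol at B3LYP-D3(BJ)/def2-SVP, 25.0 kcal/mol at B3LYP/def2-SVP, 16.6 kcal/mol at M06-2X/6-311+G(d,p), 12.2 kcal/mol at PBE0-D3(BJ)/def2-SVP, 14.7 kcal/mol at PBE0-D3(BJ)/def2-TZVP and 18.4 kcal/mol at ωB97X-D/def2-SVP.

The other end of the step is still open: what separates the two sides at each level? The step comes with a reaction energy of -15.2 kcal/mol in electronic energy between the separate, relaxed molecules of the two sides at B3LYP-D3(BJ)/def2-SVP in the gas phase. Next in the same order stands a reaction energy of -6.9 kcal/mol in electronic energy between the separate, relaxed molecules of the two sides at B3LYP/def2-SVP//B3LYP-D3(BJ)/def2-SVP in the gas phase. Then comes a reaction energy of -19.3 kcal/mol in electronic energy between the separate, relaxed molecules of the two sides at M06-2X/6-311+G(d,p)//B3LYP-D3(BJ)/def2-SVP in the gas phase. The pair that shares one name has a reaction energy of -25.0 kcal/mol in electronic energy between the separate, relaxed molecules of the two sides at PBE0-D3(BJ)/def2-SVP//B3LYP-D3(BJ)/def2-SVP in the gas phase and a reaction energy of -21.1 kcal/mol in electronic energy between the separate, relaxed molecules of the two sides at PBE0-D3(BJ)/def2-TZVP//B3LYP-D3(BJ)/def2-SVP in the gas phase. The list closes with a reaction energy of -21.3 kcal/mol in electronic energy between the separate, relaxed molecules of the two sides at ωB97X-D/def2-SVP//B3LYP-D3(BJ)/def2-SVP in the gas phase.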